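The methoxycarbonyl member starts from `COC(=O)[C:2]1=[CH:7][CH:1]=[CH:4][CH2:8][S:6]1`, the 3-fluorophenyl member from `Fc1cccc([C:2]2=[CH:7][CH:1]=[CH:4][CH2:8][S:6]2)c1`. Each is a six-membered ring with one sulfur atom in it. The two differ in one group, and that group sits on C2, the ring carbon bonded to S6. The step as drawn for the methoxycarbonyl member is `COC(=O)[C:2]1=[CH:7][CH:1]=[CH:4][CH2:8][S:6]1>>COC(=O)[C:2](/[CH:7]=[CH:1]\[CH:4]=[CH2:8])=[S:6]`, and the 3-fluorophenyl member is drawn with the same atom labels. S6-C8 breaks and the ring opens to a chain. S6-C2 rises to a double bond, and C2 becomes a thiocarbonyl carbon that still carries the varied group. C1-C7 and C8-C4 rise to double bonds, while C4-C1 and C7-C2 drop to single bonds.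

From the structures alone, one would expect the answer to lie in how each group treats C2. The forecaster reasoned that the group's whole influence would run through that carbon. An aryl group should conjugate with the ring diene at the start and with the forming carbon-sulfur double bond later on. It was expected to stabilize the later part of the path at least as well as the earlier part, and the meta fluorine was expected to be a weak perturbation. The forecaster thought the ester would strongly stabilize the reactant through conjugation. The ester should then end up beside a thiocarbonyl carbon that it could not support well. It was therefore expected to lower the reactant more than the transition state. The forecaster concluded that the 3-fluorophenyl member would have the lower barrier, and it guessed the size of the gap as well.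

The setting, unless another is named: electronic energy, ωB97M-V/def2-TZVP//B3LYP-D3(BJ)/def2-SVP, the gas phase, with a barrier measured from the reactant at its lowest located minimum. On the direction of the effect, the blind forecast that the 3-fluorophenyl member would have the lower barrier holds: the barrier in electronic energy above the reactant at its lowest located minimum at ωB97M-V/def2-TZVP//B3LYP-D3(BJ)/def2-SVP in the gas phase for the methoxycarbonyl member, 35.8 kcal/mol, is higher than that for the 3-fluorophenyl member, 33.8 kcal/mol. The blind forecast of 2.0 kcal/mol for the gap by which the 3-fluorophenyl member would lie below the other, both barriers taken in electronic energy above the reactant at its lowest located minimum at ωB97M-V/def2-TZVP//B3LYP-D3(BJ)/def2-SVP in the gas phase, came out exactly right, which counts as a hit. With the group on C2 as the one change, the barrier in electronic energy above the reactant at its lowest located minimum at ωB97M-V/def2-TZVP//B3LYP-D3(BJ)/def2-SVP in the gas phase of the 3-fluorophenyl member lies 2.0 kcal/mol below that of the methoxycarbonyl member.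

Now the two transition states. The bond to ask about is the one that breaks. In the optimised structures, S6-C8 at the transition state of the methoxycarbonyl member, 2.64 Å, and that bond at the transition state of the 3-fluorophenyl member, 2.62 Å, are about the same. By bond order is meant the Wiberg bond order in the IAO basis, at B3LYP-D3(BJ)/def2-SVP. As for the place on the path, the transition state is late in both members. The step ends at the open-chain thiocarbonyl product, and here the reaction energy in electronic energy between the reactant and the product, each at its lowest located minimum at ωB97M-V/def2-TZVP//B3LYP-D3(BJ)/def2-SVP in the gas phase for the methoxycarbonyl member, 25.3 kcal/mol, is higher than that for the 3-fluorophenyl member, 21.1 kcal/mol. Last comes the level of the geometries, where the barrier in electronic energy above the reactant at its lowest located minimum at B3LYP-D3(BJ)/def2-SVP in the gas phase for the 3-fluorophenyl member, 26.7 kcal/mol, is lower than that for the methoxycarbonyl member, 28.5 kcal/mol.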